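Starting from `C[C:6]([CH3:11])([CH2:9]C#N)[N+:8](=[O:3])[O-:7]`, which hydrogen goes to the nitro oxygen O7 as the nitro group leaves, one from a methyl group or one from the methylene group?

Both paths start from this same molecule, and each is one reaction step. In both, C6 holds the nitro group through the bond C6-N8, and that bond breaks. In both, O7 takes up a hydrogen and the molecule `O=NO` leaves. In both, a carbon next to C6 gives up that hydrogen, and C6 ends in a carbon-carbon double bond.

The fork lies in the carbon that gives up the hydrogen. C6 bears two methyl groups and one methylene group, and the methylene carbon bears the cyano group. The methyl hydrogen path is drawn as `C[C:6](CC#N)([CH3:11])[N+:8](=[O:3])[O-:7]>>C[C:6](CC#N)=[CH2:11].[N:8](=[O:3])[OH:7]`. Here H11-C11 breaks, H11-O7 forms and C11-C6 rises to a double bond. Its organic product is `C=C(C)CC#N`. The methylene hydrogen path is drawn as `C[C:6](C)([CH2:9]C#N)[N+:8](=[O:3])[O-:7]>>C[C:6](C)=[CH:9]C#N.[N:8](=[O:3])[OH:7]`. Here H9-C9 breaks, H9-O7 forms and C9-C6 rises to a double bond. Its organic product is `C[C:6](C)=[CH:9]C#N`, and the cyano group now stands on a carbon of the double bond. C6-N8 breaks in the same step on both paths.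

Three things stay open. What do the two transition states look like? What barrier does each path have? And what in the transition states goes with those barriers?

The transition states are described here by their distances and by the share of its change in bond order that each bond has made, and bond orders are Wiberg bond orders in the IAO basis, at B3LYP-D3(BJ)/def2-SVP.

Take the methyl hydrogen path. The optimised structure has lengths of 1.25 Å for H11-O7 and 1.39 Å for H11-C11 and 2.24 Å for C6-N8 at the transition state of the methyl hydrogen path. H11-O7 stands at 54% of its change in bond order, H11-C11 stands at 59% of its change in bond order, and C6-N8 stands at 75% of its change in bond order.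

Now the methylene hydrogen path, with H9 in the place of H11 and C9 in the place of C11. The calculation finds lengths of 1.21 Å for H9-O7 and 1.44 Å for H9-C9 and 2.10 Å for C6-N8 at the transition state of the methylene hydrogen path. H9-O7 stands at 58% of its change in bond order, H9-C9 stands at 62% of its change in bond order, and C6-N8 stands at 63% of its change in bond order. Among these bonds, H9-C9 and H9-O7 are about equally far along at the transition state of the methylene hydrogen path, and at the transition state of the methylene hydrogen path, C6-N8 and H9-C9 are about equally far along. Taking both structures, the transition state is late in both paths.

Now to the heights of the two transition states: energies are given in electronic energy at ωB97M-V/def2-TZVP//B3LYP-D3(BJ)/def2-SVP in the gas phase and a barrier is counted from the reactant at its lowest located minimum, unless something else is named. In the calculation, going from the methyl hydrogen path to the methylene hydrogen path lowers the barrier in electronic energy above the reactant at its lowest located minimum at ωB97M-V/def2-TZVP//B3LYP-D3(BJ)/def2-SVP in the gas phase by 5.1 kcal/mol, from 47.2 kcal/mol to 42.1 kcal/mol. On these barriers, the methylene hydrogen path is favoured over the methyl hydrogen path, of the paths computed.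

What sets the two transition states apart? C6-N8 at the transition state of the methylene hydrogen path, 2.10 Å, is shorter than that bond at the transition state of the methyl hydrogen path, 2.24 Å, and the share of its change in bond order that C6-N8 has made at the transition state of the methylene hydrogen path, 63%, is smaller than that at the transition state of the methyl hydrogen path, 75%.

For the two computed product pairs, the reaction energy in electronic energy between the separate, relaxed molecules of the two sides at ωB97M-V/def2-TZVP//B3LYP-D3(BJ)/def2-SVP in the gas phase on the methylene hydrogen path, 16.9 kcal/mol, is lower than that on the methyl hydrogen path, 21.7 kcal/mol. A second computed pair of barriers completes the energies: the barrier in electronic energy above the reactant at its lowest located minimum at B3LYP-D3(BJ)/def2-SVP in the gas phase on the methylene hydrogen path, 38.0 kcal/mol, is lower than that on the methyl hydrogen path, 44.3 kcal/mol.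

Does the C6-N8 distance at the transition state go along with the barrier in this pair?

In this pair the lower barrier in electronic energy above the reactant at its lowest located minimum at ωB97M-V/def2-TZVP//B3LYP-D3(BJ)/def2-SVP in the gas phase goes with the shorter C6-N8 distance at the transition state.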